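`F[B-:5](F)([CH2:9][CH:6]=[CH2:1])[N+:3](Cc1cccc(Cl)c1)=[CH2:2]`

The bonds you have to find today are C1-C2, which has to be made, and C9-B5, which has to be broken; here is the step as drawn: `F[B-:5](F)([CH2:9][CH:6]=[CH2:1])[N+:3](Cc1cccc(Cl)c1)=[CH2:2]>>F[B:5](F)[N:3](Cc1cccc(Cl)c1)[CH2:2][CH2:1][CH:6]=[CH2:9]`. Read the left side with me. What is bonded to B5? Two fluorine atoms, N3 and C9, and B5 carries the formal negative charge. N3 carries the formal positive charge, holds the chlorobenzyl group and is double-bonded to C2, a methylene end. From C9 a chain of three carbons runs on through C6 to C1, with the double bond between C6 and C1.

Now the right side. C1-C2 forms, C9-B5 breaks, C1-C6 drops to a single bond, C6-C9 rises to a double bond, and N3-C2 drops to a single bond. Which carbon of the chain ends up on C2? C1, the end that was never bonded to boron, while B5 stays on N3 with its two fluorine atoms. The step drawn here, read from left to right, is a transfer of the allyl group from boron to the imine carbon within the adduct of an allylborane with an imine, over a ring of six, giving an aminoborane.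

Follow the atoms round with your finger: C2, N3, B5, C9, C6, C1, and back to C2. At the saddle point these reacting atoms form a ring of six, a chair, and that structure was optimised, along with the minima on both sides, at B3LYP-D3(BJ)/def2-SVP.

What is open for you now? How high is the barrier where the structures were optimised? What do other levels give on those structures? And how large is each shift? What follows is electronic energy at B3LYP-D3(BJ)/def2-SVP in the gas phase, with each barrier counted from the reactant at its lowest located minimum, wherever nothing else is named. Start at the beginning of that list: the calculation gives a 5.9 kcal/mol barrier above the reactant at its lowest located minimum, in electronic energy at B3LYP-D3(BJ)/def2-SVP in the gas phase. Next on the same structures comes a 9.5 kcal/mol barrier above the reactant at its lowest located minimum, in electronic energy at ωB97M-V/def2-TZVP//B3LYP-D3(BJ)/def2-SVP in the gas phase. After it comes an 8.8 kcal/mol barrier above the reactant at its lowest located minimum, in electronic energy at ωB97X-D/6-311+G(d,p)//B3LYP-D3(BJ)/def2-SVP in the gas phase.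

What about the two ends of the path? Where the structures were optimised, you find a reaction energy of -24.4 kcal/mol between the reactant and the product, each at its lowest located minimum, in electronic energy at B3LYP-D3(BJ)/def2-SVP in the gas phase. Next on the same two minima comes a reaction energy of -25.0 kcal/mol between the reactant and the product, each at its lowest located minimum, in electronic energy at ωB97M-V/def2-TZVP//B3LYP-D3(BJ)/def2-SVP in the gas phase. After it comes a reaction energy of -25.3 kcal/mol between the reactant and the product, each at its lowest located minimum, in electronic energy at ωB97X-D/6-311+G(d,p)//B3LYP-D3(BJ)/def2-SVP in the gas phase.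

Back to the saddle point, then, and to your last question: how large is each shift? Set against B3LYP-D3(BJ)/def2-SVP, ωB97M-V/def2-TZVP//B3LYP-D3(BJ)/def2-SVP raises the barrier, counted from the reactant at its lowest located minimum, by 3.6 kcal/mol; both barriers are in electronic energy in the gas phase. And the other one? Set against B3LYP-D3(BJ)/def2-SVP, ωB97X-D/6-311+G(d,p)//B3LYP-D3(BJ)/def2-SVP raises the barrier, counted from the reactant at its lowest located minimum, by 2.9 kcal/mol; both barriers are in electronic energy in the gas phase.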